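`COC(=O)[C:1]1=[CH:8]C[CH:3]=[CH:6]1.FC(F)(F)[CH:7]=[O:5]>>COC(=O)[C:1]1=[CH:6][C@H:3]2C[C@@H:8]1[O:5][C@@H:7]2C(F)(F)F`

`C[C:1]1=[CH:8]C[CH:3]=[CH:6]1.FC(F)(F)[CH:7]=[O:5]>>C[C:1]1=[CH:6][C@H:3]2C[C@@H:8]1[O:5][C@@H:7]2C(F)(F)F`

One class holds both reactions shown: taken from left to right as drawn, either one is a hetero-Diels-Alder reaction of a diene with a heterodienophile.

Both reactions start from the same aldehyde, with C7 as its carbonyl carbon, O5 as its oxygen and a trifluoromethyl group on C7. Its partner in both is a five-membered carbon ring with two double bonds, C1-C8 and C3-C6. C6-C1 links these two double bonds on one side of the ring, and a methylene carbon links C8 to C3 on the other. Each right-hand side is one bridged bicyclic molecule, and it has two bonds that the left-hand side lacks: C3-C7 and C8-O5. They close a six-membered ring of C3, C6, C1, C8, O5 and C7, with the methylene carbon bridging C3 and C8. Three double bonds of the left-hand side are gone: C1-C8 drops to a single bond, C3-C6 drops to a single bond, and C7-O5 drops to a single bond. C6-C1 rises to a double bond. The one group changed is the one on C1: a methoxycarbonyl group in the methoxycarbonyl member, a methyl group in the methyl member. On both sides it sits on C1, an atom whose own bonds change, and C1 is the direct neighbour of C8, which carries the new bond to O5. C3, the other end of the new bridge, lies beyond C6, two bonds from C1.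

A reaction energy is, for both members, the difference between the separate, relaxed molecules of the two sides, left-hand side subtracted from right-hand side; two reaction energies within 1.0 kcal/mol of each other are too close to call; otherwise the more negative one is named as the lower; reactants and products keep the structures optimised at B3LYP-D3(BJ)/def2-SVP, at whichever level their energy is computed; the reaction energies compared are electronic ones, for the gas phase.

The reaction energies at M06-2X/def2-TZVP are -19.7 kcal/mol (the methoxycarbonyl member) and -21.2 kcal/mol (the methyl member); the difference comes to 1.5 kcal/mol, and the lower value belongs to the methyl member.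

At ωB97M-V/def2-TZVP the methoxycarbonyl member shows a reaction energy of -20.6 kcal/mol, the methyl member one of -21.8 kcal/mol: the methyl member is lower in reaction energy by 1.2 kcal/mol.

The difference, the methyl member's reaction energy less the methoxycarbonyl member's, is itself a reaction energy: that of a formal exchange, the methyl member's reaction run forwards and the methoxycarbonyl member's run backwards.

On going from M06-2X/def2-TZVP to ωB97M-V/def2-TZVP the reaction energy of the methoxycarbonyl member shifts by -0.9 kcal/mol, the one of the methyl member by -0.6 kcal/mol; the difference was -1.5 kcal/mol and becomes -1.2 kcal/mol: a change of 0.3 kcal/mol.

In this class, where 527 pairs of 530 reactions are counted, a pair's difference changes by a median of 0.2 kcal/mol, against 0.7 kcal/mol for a reaction energy alone, both as sizes; in eight pairs out of ten the change is 0.5 kcal/mol or less; of 373 pairs with a lower member at M06-2X/def2-TZVP, that member is still the lower at ωB97M-V/def2-TZVP in 354, the other one in none, and the call is too close in 19; that count includes this pair.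

For a pair of the class that was not counted, take the difference as it stands at M06-2X/def2-TZVP and use that value at ωB97M-V/def2-TZVP: eight pairs out of ten stay within 0.5 kcal/mol; the ranking is kept in 354 of 373 ranked pairs; one reaction energy alone shifts by 0.7 kcal/mol in the median, at least double the 0.2 kcal/mol of a difference; the accuracy of either level is not what these counts test.

This pair: a change of 0.3 kcal/mol in the difference, within the 0.5 kcal/mol that covers eight pairs in ten; and the methyl member keeps the lower reaction energy from M06-2X/def2-TZVP to ωB97M-V/def2-TZVP.

How often such an estimate holds was counted on some computed cases of the class; for further cases it may hold less often.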